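`CC(=O)/[CH:6]=[N+:1](/C)[O-:9].CO/[CH:2]=[CH:7]/C#N`

What does it do to this nitrone cycloaddition if the methyl group on C6 is swapped for an acetyl group?

Good question, and the place to begin is the drawing, taken slowly. Here is the acetyl member: `CC(=O)/[CH:6]=[N+:1](/C)[O-:9].CO/[CH:2]=[CH:7]/C#N>>CO[C@H:2]1[O:9][N:1](C)[C@H:6](C(C)=O)[C@@H:7]1C#N`. The nitrone is `CC(=O)/[CH:6]=[N+:1](/C)[O-:9]`, and its acetyl group sits directly on C6. That atom is one of the reacting atoms: C6-C7 forms in this reaction. At the other end of the dipole stands O9, and O9-C2 forms there. The alkene is `CO/[CH:2]=[CH:7]/C#N`, with a methoxy group on C2 and a cyano group on C7. In the methyl member, the nitrone is `C/[CH:6]=[N+:1](/C)[O-:9]`, with a methyl group in that same place on C6. The alkene is the same molecule in both members. Along the way, C6-N1 drops to a single bond, and so does C7-C2. The new ring has five atoms: C2, O9, N1, C6 and C7.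

Now reason from the drawings alone, as a forecaster did who had no numbers to hand. The forecaster mistakenly assumed that the cyano-bearing C7 would be the electron-poor end of the alkene, when in fact C2 is the electron-poor end and C7 the electron-rich one. On that assumption, it reasoned that an acetyl group on C6 would withdraw electron density and make C6 a worse nucleophile toward C7. It argued, from the same mistaken assumption, that C6-C7 would then form between two electron-poor ends, and that this mismatch should make the bond more costly. It thought a methyl group would keep C6 electron-rich. It expected a further cost in breaking the conjugation of the acetyl carbonyl with the nitrone. The forecaster concluded that the methyl member would have the lower barrier, and it guessed a size for the gap.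

The setting, unless another is named: electronic energy, ωB97M-V/def2-TZVP//B3LYP-D3(BJ)/def2-SVP, the gas phase, with a barrier measured from the separated molecules. The blind forecast that the methyl member would have the lower barrier holds: the barrier in electronic energy above the separated molecules at ωB97M-V/def2-TZVP//B3LYP-D3(BJ)/def2-SVP in the gas phase for the acetyl member, 13.1 kcal/mol, is higher than that for the methyl member, 11.6 kcal/mol. As for the size of the gap, the blind forecast of 2.0 kcal/mol for the gap by which the methyl member would lie below the other, both barriers taken in electronic energy above the separated molecules at ωB97M-V/def2-TZVP//B3LYP-D3(BJ)/def2-SVP in the gas phase, came out 0.5 kcal/mol too large, which counts as a hit. Read from one member to the other, the barrier in electronic energy above the separated molecules at ωB97M-V/def2-TZVP//B3LYP-D3(BJ)/def2-SVP in the gas phase of the acetyl member lies 1.5 kcal/mol above that of the methyl member.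

Now let us look inside each transition state. The methyl member's is exo. The acetyl member's is exo, with its carbonyl group s-trans. The bond orders are of Wiberg's kind, in the IAO basis, at B3LYP-D3(BJ)/def2-SVP. The acetyl group stands on C6. The bonds to ask about now are C6-C7, on the atom that was changed, and O9-C2, at the other end of the dipole. In the acetyl member, the calculation has this: O9-C2 and C6-C7 are about equally far along at the transition state of the acetyl member. Setting the members side by side, the two members are about the same in the mean share of their change in bond order that the two forming bonds have made, the share of its change in bond order that C6-C7 has made, the share of its change in bond order that O9-C2 has made and the synchronicity, all at the transition state. On the position along the path, the transition state is central in both members.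

The path ends at the two rings, `CO[C@H]1ON(C)[C@H](C(C)=O)[C@@H]1C#N` for the acetyl member and `CO[C@H]1ON(C)[C@H](C)[C@@H]1C#N` for the methyl member. For these products, the reaction energy in electronic energy between the separate, relaxed molecules of the two sides at ωB97M-V/def2-TZVP//B3LYP-D3(BJ)/def2-SVP in the gas phase for the methyl member, -32.0 kcal/mol, is lower than that for the acetyl member, -30.0 kcal/mol.

Finally, the calculation offers a second pair of barriers to set beside the first: the barrier in electronic energy above the separated molecules at B3LYP-D3(BJ)/def2-SVP in the gas phase for the acetyl member, 9.5 kcal/mol, is higher than that for the methyl member, 6.7 kcal/mol.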